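`COC(=O)C[N+:6](=[CH2:2])[O-:3].CS(=O)(=O)[C:8](C)=[CH2:5]`

Same in both reactions: the molecule `COC(=O)C[N+:6](=[CH2:2])[O-:3]`, with C2 double-bonded to N6, a formal plus on N6 and a formal minus on O3, and an alkene partner whose C8 carries a methyl group and whose other end, C5, is a methylene. The reaction as drawn for the methylsulfonyl case is `COC(=O)C[N+:6](=[CH2:2])[O-:3].CS(=O)(=O)[C:8](C)=[CH2:5]>>COC(=O)C[N:6]1[CH2:2][C@:8](C)(S(C)(=O)=O)[CH2:5][O:3]1`. C2-C8 forms, O3-C5 forms, and a ring of five atoms closes through N6. C2-N6 drops to a single bond, and so does C8-C5.

The one change is the second group on C8: methylsulfonyl in `[CH2:5]=[C:8](C)S(C)(=O)=O`, acetyl in `[CH2:5]=[C:8](C)C(C)=O`. It sits directly on an atom that gains a bond, and its neighbour C5 gains the other new bond. Open questions: what does the swap do to the barrier, what happens to each new bond at the transition state, and where does each step end?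

Unless the sentence names something else, read every energy as electronic energy at ωB97M-V/def2-TZVP on geometries from B3LYP-D3(BJ)/def2-SVP in the gas phase and every barrier as measured from the separated molecules. In the calculation, going from the acetyl member to the methylsulfonyl member lowers the barrier in electronic energy above the separated molecules at ωB97M-V/def2-TZVP//B3LYP-D3(BJ)/def2-SVP in the gas phase by 3.5 kcal/mol, from 6.7 kcal/mol to 3.2 kcal/mol.

Now the transition states. The optimised methylsulfonyl structure is endo; the acetyl one is endo and s-cis, with the oxygen of its non-reacting carbonyl group on the same side of its bond to C8 as the double bond C8-C5.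

The group stands on C8. The bond to ask about now is C2-C8: C2-C8 at the transition state of the methylsulfonyl member, 2.23 Å, is shorter than that bond at the transition state of the acetyl member, 2.28 Å. Then O3-C5, at the neighbouring carbon: O3-C5 at the transition state of the methylsulfonyl member, 1.97 Å, is longer than that bond at the transition state of the acetyl member, 1.93 Å.

How far have the two forming bonds come? By bond order is meant the Wiberg bond order in the IAO basis, at B3LYP-D3(BJ)/def2-SVP. The mean share of their change in bond order that the two forming bonds have made at the transition state of the acetyl member, 40%, and that at the transition state of the methylsulfonyl member, 40%, are about the same. And how evenly do they change? Here the synchronicity at the transition state of the acetyl member, 0.82, is smaller than that at the transition state of the methylsulfonyl member, 0.91. Placed along the path, the transition state of the methylsulfonyl member is central, and the transition state of the acetyl member is early.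

Where does each step end? The products are `COC(=O)CN1C[C@](C)(S(C)(=O)=O)CO1` for methylsulfonyl and `COC(=O)CN1C[C@](C)(C(C)=O)CO1` for acetyl. Comparing the two ends as computed, the reaction energy in electronic energy between the separate, relaxed molecules of the two sides at ωB97M-V/def2-TZVP//B3LYP-D3(BJ)/def2-SVP in the gas phase for the acetyl member, -33.5 kcal/mol, is higher than that for the methylsulfonyl member, -39.9 kcal/mol.

A second computed pair of barriers goes beside the first: the barrier in electronic energy above the separated molecules at B3LYP-D3(BJ)/def2-SVP in the gas phase for the acetyl member, 0.7 kcal/mol, is higher than that for the methylsulfonyl member, -4.9 kcal/mol.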